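`C[N-:5][N+:8]([C:1](=O)O)=[CH2:7]`

Two bonds have to change as drawn in this rearrangement: N5-C1 forms and C1-N8 breaks. The whole reaction is `C[N-:5][N+:8]([C:1](=O)O)=[CH2:7]>>C[N:5]([C:1](=O)O)[N:8]=[CH2:7]`. In the reactant `C[N-:5][N+:8]([C:1](=O)O)=[CH2:7]` the carboxyl carbon C1 is attached to N8, which carries a formal positive charge and is doubly bonded to the methylene carbon C7. The neighbouring nitrogen N5 carries the methyl group and a formal negative charge. In the product `C[N:5]([C:1](=O)O)[N:8]=[CH2:7]` the carboxyl group stands on N5, both formal charges are gone, and N8 keeps its drawn double bond to C7. The carboxyl group thus moves from one nitrogen to the adjacent one, and the reacting atoms C1, N5 and N8 form a ring of three atoms at the transition state.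

The drawn structures leave several questions open. How high is the barrier for this shift? Where on the path does the transition state lie? How far has each of the two bonds come there? Does the change take place in one stage or in several? The discussion below takes these in turn, along the path from the reactant end to the product end.

Two conventions are needed beforehand. For the energies, the level is B3LYP-D3(BJ)/def2-SVP in the gas phase and the energies are given in electronic energy, unless something else is named; a barrier is counted from the minimum at the reactant end of the path. For the bonding, the bond orders are of Wiberg's kind, in the IAO basis.

The place to begin is the start of the stretch, where the positions of C1 relative to the two nitrogens are of interest. The calculation gives the following state of the molecule: 2% into the stretch of the path in which the bonds change, the electronic energy at B3LYP-D3(BJ)/def2-SVP in the gas phase stands at 12.7 kcal/mol above the minimum at the reactant end of the path; N5-C1 is 2.12 Å long (bond order 0.09), C1-N8 is 1.46 Å long (0.86).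

The next thing to locate is the saddle point itself. According to the calculation, the transition state lies at 30% of the stretch of the path in which the bonds change. On the character of this point, judged by how far the bond changes have come, the transition state is early. As for the two bonds to C1 there, at the transition state, C1-N8 is less advanced than N5-C1. The progress of each bond is also located individually by the calculation: N5-C1 is half changed at 33% of the stretch of the path in which the bonds change, and C1-N8 is half changed at 39% of that stretch. On the question of stages, along the path the bonds change in one stage.

The height of the saddle point comes next. The calculation gives a barrier of 26.0 kcal/mol in electronic energy above the minimum at the reactant end of the path at B3LYP-D3(BJ)/def2-SVP in the gas phase. A single-point evaluation on the same geometries gives a barrier of 25.1 kcal/mol in electronic energy above the minimum at the reactant end of the path at ωB97M-V/def2-TZVP//B3LYP-D3(BJ)/def2-SVP in the gas phase.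

What remains is the product end of the stretch, where the carboxyl group has arrived at N5 and the contact between C1 and N8 is the quantity to inspect. There the calculation finds that 100% into the stretch of the path in which the bonds change, the electronic energy at B3LYP-D3(BJ)/def2-SVP in the gas phase stands at -23.4 kcal/mol above the minimum at the reactant end of the path; N5-C1 is 1.42 Å long (bond order 0.99), C1-N8 is 2.27 Å long (0.02).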